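`CC(=O)OC[C:1]#[C:2][CH2:5][O:8][S:7]c1ccccc1`

Question: how high is the barrier of the step below, and what does that number depend on?

A phenyl group sits on S7, and S7 is bonded to O8. O8 is bonded to the methylene carbon C5, and C5 is joined to the alkyne carbon C2. The other alkyne carbon, C1, carries a methylene group that bears the acetate ester. The step as drawn is `CC(=O)OC[C:1]#[C:2][CH2:5][O:8][S:7]c1ccccc1>>CC(=O)OC[C:1](=[C:2]=[CH2:5])[S@@:7](c1ccccc1)=[O:8]`. As drawn, from left to right, this step is a [2,3]-sigmatropic rearrangement of a propargylic sulfenate to an allenyl sulfoxide. Reading the two sides, C1-S7 forms and C5-O8 breaks. C1-C2 drops to a double bond, C2-C5 rises to a double bond, and O8-S7 rises to a double bond. The reacting atoms C1, C2, C5, O8 and S7 form a ring of five atoms at the transition state.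

The forecaster reasoned that the small cyclic array would let the electrons move in one sweep. It reasoned that sulfur should reach toward C1 at long range with its soft lone pair. The forecaster expected a high-energy open intermediate to be avoided. It thought the phenyl group should ease the step by stabilising the developing sulfoxide character. The forecaster expected the ester-bearing spacer to matter little.

For the reaction energy, the forecaster reasoned that the weak sulfur-oxygen single bond would give way to the strong polar bond of a sulfoxide. It judged that this gain should be partly offset by the change from alkyne to allene and from a carbon-oxygen to a carbon-sulfur bond. The forecaster expected the net change to be clearly downhill.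

For the energies, what follows is electronic energy at ωB97M-V/def2-TZVP on geometries from B3LYP-D3(BJ)/def2-SVP in the gas phase, with each barrier counted from the reactant at its lowest located minimum, wherever nothing else is named. On that footing the step has a barrier that comes to 20.4 kcal/mol above the reactant at its lowest located minimum, in electronic energy at ωB97M-V/def2-TZVP//B3LYP-D3(BJ)/def2-SVP in the gas phase. The blind forecast of 20.0 kcal/mol for the barrier in electronic energy above the reactant at its lowest located minimum at ωB97M-V/def2-TZVP//B3LYP-D3(BJ)/def2-SVP in the gas phase lies 0.4 kcal/mol under the calculated value and counts as a hit.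

A barrier also depends on where the count starts. The path itself offers a starting point, and from it the calculation gives a barrier that comes to 20.4 kcal/mol above the minimum at the reactant end of the path, in electronic energy at ωB97M-V/def2-TZVP//B3LYP-D3(BJ)/def2-SVP in the gas phase.

The method is the next thing to vary. With the saddle point and the minima on both sides kept as optimised at B3LYP-D3(BJ)/def2-SVP, the barrier in electronic energy above the reactant at its lowest located minimum in the gas phase comes to 18.3 kcal/mol at B3LYP-D3(BJ)/def2-SVP, 22.0 kcal/mol at M06-2X/def2-TZVP, 19.3 kcal/mol at PBE0-D3(BJ)/def2-SVP, 22.9 kcal/mol at ωB97X-D/6-311+G(d,p) and 20.4 kcal/mol at ωB97M-V/def2-TZVP. Starting from the geometry's own level, in electronic energy in the gas phase, the change from B3LYP-D3(BJ)/def2-SVP to M06-2X/def2-TZVP//B3LYP-D3(BJ)/def2-SVP raises the barrier, counted from the reactant at its lowest located minimum, by 3.7 kcal/mol. From that same start, in electronic energy in the gas phase, the change from B3LYP-D3(BJ)/def2-SVP to ωB97X-D/6-311+G(d,p)//B3LYP-D3(BJ)/def2-SVP raises the barrier, counted from the reactant at its lowest located minimum, by 4.6 kcal/mol.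

There remains the place where the step leads. The geometry's own level yields a reaction energy that comes to 5.3 kcal/mol between the minima at the two ends of the path, in electronic energy at B3LYP-D3(BJ)/def2-SVP in the gas phase. The step itself shows a reaction energy that comes to -2.5 kcal/mol between the minima at the two ends of the path, in electronic energy at ωB97M-V/def2-TZVP//B3LYP-D3(BJ)/def2-SVP in the gas phase. It also has a reaction energy that comes to -5.8 kcal/mol between the reactant and the product, each at its lowest located minimum, in electronic energy at ωB97M-V/def2-TZVP//B3LYP-D3(BJ)/def2-SVP in the gas phase. The blind forecast of -18.0 kcal/mol for the reaction energy in electronic energy between the reactant and the product, each at its lowest located minimum at ωB97M-V/def2-TZVP//B3LYP-D3(BJ)/def2-SVP in the gas phase lies 12.2 kcal/mol under the calculated value.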